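What happens, bond by bond, when `CCOc1cccc[n:9]1` meets `C[CH:1](C)[Cl:3]`?

Let us take it slowly and begin with the drawing. In the ring, N9 carries no hydrogen, and the ring carbon next to it bears an ethoxy group. On the other molecule, C1 bears two methyl groups, one hydrogen and Cl3. The reaction as drawn is `CCOc1cccc[n:9]1.C[CH:1](C)[Cl:3]>>CCOc1cccc[n+:9]1[CH:1](C)C.[Cl-:3]`. So N9-C1 forms and C1-Cl3 breaks. On the right, N9 carries a formal positive charge and Cl3 stands alone as chloride. As drawn, from left to right, this step is a Menshutkin-type alkylation of an azine at nitrogen by an alkyl halide.

Now consider what the structures alone suggested to a forecaster. From these structures one would expect N9 to attack C1 from the side opposite Cl3. The forecaster expected the two methyl groups on C1 to raise the barrier. It reasoned that the ethoxy group beside N9 should also hamper the approach of a branched carbon. The forecaster thought that those methyl groups should help C1 bear a partial positive charge. It concluded that C1-Cl3 should stretch considerably before N9-C1 would be well formed. The forecaster expected C1-Cl3 to change before N9-C1 along the path. It argued that the cation and anion should lie above the neutral pair in electronic energy. The forecaster concluded that the transition state should look like the products and lie late. It also expected a single concerted stage through one transition state and no intermediate.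

Now to the calculation, where two conventions come first. The level is B3LYP-D3(BJ)/ma-def2-SVP (with p functions on hydrogen) in a conductor-like polarizable continuum model of acetonitrile and the energies are given in electronic energy, unless something else is named; a barrier is counted from the complex of the two partners; the geometries were optimised in that medium too. The bond orders are of Wiberg's kind, in the IAO basis.

Start with the distances from C1 to N9 and to Cl3. 1% into the stretch of the path in which the bonds change, the electronic energy at B3LYP-D3(BJ)/ma-def2-SVP (with p functions on hydrogen) in a conductor-like polarizable continuum model of acetonitrile stands at 8.1 kcal/mol above the complex of the two partners; N9-C1 is 2.81 Å long (bond order 0.02), C1-Cl3 is 1.99 Å long (0.82).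

Where does the transition state lie? The transition state lies at 43% of the stretch of the path in which the bonds change. The blind forecast that the transition state would be late does not hold: judged by how far the bond changes have come at the transition state, 43% on average (under 40% early, over 60% late), the transition state is central; the per cent of the stretch says where it lies on the way, which is another measure.

How high does it stand? The calculation gives a barrier in electronic energy above the complex of the two partners at ωB97M-V/def2-TZVP//B3LYP-D3(BJ)/ma-def2-SVP (with p functions on hydrogen) in a conductor-like polarizable continuum model of acetonitrile that comes to 26.5 kcal/mol. Along the path itself stands a barrier in electronic energy above the complex of the two partners at B3LYP-D3(BJ)/ma-def2-SVP (with p functions on hydrogen) in a conductor-like polarizable continuum model of acetonitrile that comes to 18.7 kcal/mol. The blind forecast of 26.0 kcal/mol for the barrier in electronic energy above the complex of the two partners at B3LYP-D3(BJ)/ma-def2-SVP (with p functions on hydrogen) in a conductor-like polarizable continuum model of acetonitrile was 7.3 kcal/mol too high.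

Do N9-C1 and C1-Cl3 change together or one after the other? The blind forecast that C1-Cl3 would change before N9-C1 along the path holds: along the path C1-Cl3 changes before N9-C1. Taking C1-Cl3 alone, C1-Cl3 is half changed at 35% of the stretch of the path in which the bonds change. For N9-C1, N9-C1 is half changed at 64% of that stretch. As for the shape of the path, the blind forecast that the path would run in one stage holds: along the path the bonds change in one stage.

Now look once more at the atoms around C1, at N9 and Cl3. 50% into the stretch of the path in which the bonds change, the electronic energy at B3LYP-D3(BJ)/ma-def2-SVP (with p functions on hydrogen) in a conductor-like polarizable continuum model of acetonitrile stands at 18.3 kcal/mol above the complex of the two partners; N9-C1 is 2.29 Å long (bond order 0.29), C1-Cl3 is 2.61 Å long (0.26). The point at 50% of that stretch is not the path's end: its energy stands 35.2 kcal/mol above the minimum at the product end of the path. The step comes out with a reaction energy of -16.9 kcal/mol in electronic energy between the minima at the two ends of the path at B3LYP-D3(BJ)/ma-def2-SVP (with p functions on hydrogen) in a conductor-like polarizable continuum model of acetonitrile. At this level and between these minima, the blind forecast that the cation and anion would lie above the neutral pair does not hold. With the geometries unchanged, a better level, ωB97M-V/def2-TZVP, gives this step a reaction energy of -9.2 kcal/mol.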